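The forecaster saw the drawn structures and the list of changing bonds, and it saw no energy or distance from the calculation. The step as drawn is `CC(C)(C)O[C@@:8](Oc1ccccc1)([N@H+:9]1C[C@@H](N/N=C/c2ccc(-c3cccc(C(F)(F)F)c3)o2)C[C@@H](C(=O)O)C1)[O-:2].c1[c:7]([nH:10]ccc1)=[O:4]>>c1cccc(c1)O[C@@:8](OC(C)(C)C)([OH:2])[N:9]1C[C@H](C[C@H](C1)C(O)=O)N/N=C/c1ccc(-c2cccc(C(F)(F)F)c2)o1.c1cc[c:7]([n:10]c1)[OH:4]`. The change drawn is a proton relay by way of 2-pyridone which converts a zwitterionic tetrahedral adduct into the neutral form.

In the substrate, C8 bears a tert-butoxy group, a phenoxy group, the negatively charged oxygen O2 and the ring nitrogen N9. N9 belongs to a six-membered ring, and it bears H9 and a formal positive charge. That ring also carries a carboxylic acid group and a hydrazone side chain with a furan ring and a trifluoromethyl-substituted phenyl ring. These groups keep their drawn bonds on both sides. In the pyridone, N10 bears H10, and C7 bears O4 as a carbonyl oxygen. Two bonds form, O2-H10 and H9-O4, and two break, N9-H9 and N10-H10, while O4-C7 becomes a single bond. In the products, O2 and O4 each bear a hydroxyl hydrogen, and N9 carries no formal charge.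

The forecaster reasoned that a charge-separated adduct should be poorly stabilised. Its alkoxide oxygen O2 should be strongly basic and its ammonium proton H9 strongly acidic. Neutralising both charges should release much energy, far more than the pyridone should spend on changing its tautomer. The forecaster concluded that the step should be strongly downhill with an early transition state. The forecaster pictured the reactants as tightly bound, so little reorganisation should be needed. Both points should keep the barrier down.

The forecaster argued that the two proton transfers should be concerted but asynchronous. The alkoxide should be the stronger driving partner, so H10 should move first and sit largely on O2 in the transition state. The pyridonate-like ring left behind should make O4 more basic and should then pull H9 from N9. O2-H10 would thus resemble a slightly stretched hydroxyl bond. H9-O4 should stay long because H9 should only be starting to leave N9.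

A neural network potential named OrbMol v2 supplied both geometries and energies. The scale is gas-phase electronic energy, from the minimum at the start of the path, except where stated; at the reactant end the molecules form one complex. The calculation assigns the step a reaction energy of -1.0 kcal/mol, between the path's two minima, the products lying together as one complex. At this level and between these minima, the step is less downhill than the forecaster expected. Its transition state stands at a 6.1 kcal/mol barrier. The blind forecast of 2.5 kcal/mol for the barrier came out 3.6 kcal/mol too low. The path was followed from a single initial conformer.

In the reactant, both transferring protons sit on nitrogen, with N9-H9 measuring 1.04 Å in the path's first minimum and an N10-H10 distance of 1.04 Å at the start of the path. Wiberg bond orders stem from GFN2-xTB. N10-H10 at the transition state, 1.37 Å, is longer than N9-H9, 1.11 Å. The two bonds that break have an N10-H10 bond order of 0.34 in the transition structure and an N9-H9 bond order of 0.67. The two carbon-oxygen bonds at the reacting sites show a C8-O2 bond order of 1.12 and an O4-C7 bond order of 1.37. For the two bonds that form, the saddle point has an O2-H10 bond order of 0.52 and an H9-O4 bond order of 0.21.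

The hydroxyl group on O2 comes next. The product has O2-H10 measuring 0.99 Å at the product end of the path, and the saddle point has O2-H10 of length 1.13 Å in the transition state. The forecast of 1.10 Å for O2-H10 lay 0.03 Å too short. The hydroxyl group on O4 remains. Its product structure has H9-O4 at 0.99 Å at the path's end, and the saddle point has H9-O4 measuring 1.46 Å in the transition state. The guess of 1.40 Å for H9-O4 ended up 0.06 Å too short. The potential aims to copy ωB97M-V/def2-TZVPD. The energy of the saddle point was lowered by three tenths of a kcal/mol, a shift fitted to DFT on like steps.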